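The starting ketone is a cyclobutanone fused to a cyclopentene, with a methyl group on the ring-fusion carbon that sits between the carbonyl group and the alkene. The whole step is `C[C:8]12C(C[C:1]1=O)C[CH:2]=[CH:7]2>>C[C:8]1=[CH:7][CH:2]2CC1C[C:1]2=O`. The acyl carbon leaves one end of the allyl unit and lands on the other end: C1-C8 breaks and C2-C1 forms, and a bridged ketone with a methyl-bearing alkene results.

The Wiberg bond orders (IAO basis, at B3LYP-D3(BJ)/def2-SVP) of the bonds that change, each at the reactant end of the path, at the transition state and at the product end: C2-C1 0.02, 0.29, 0.92; C1-C8 0.91, 0.36, 0.03; C8-C7 0.99, 1.24, 1.84; C2-C7 1.90, 1.32, 0.99.

C1-C8 is the bond from the carbonyl carbon to the methyl-bearing ring-fusion carbon, and C2-C1 ties that same carbonyl carbon to the alkene carbon next to the ring methylene. In the calculation, at the transition state C1-C8, which breaks, has gone through 63% of its change in bond order, the most among the bonds that form or break, and C2-C1, which forms, through 29%, the least. A synchronicity of 1 would mean that the bonds that form or break (C2-C1 and C1-C8) have all gone through the same share of their change in bond order at the transition state; it is 0.64, and the bonds that only change their order are not counted in it. In the mode that belongs to the single imaginary frequency of 577i cm-1 at the transition state, C2-C1 and C1-C8 share the stretching of the two forming and breaking bonds about evenly: 50% and 50%.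

In e, and once more in the order reactant end of the path, transition state, product end, the labelled atoms bear these IAO charges, at B3LYP-D3(BJ)/def2-SVP: C1 0.39, 0.38, 0.38; C8 -0.02, -0.06, 0.02; C7 -0.15, -0.09, -0.17; C2 -0.14, -0.24, -0.16.

C2 is the alkene carbon flanked by the ring methylene and by C7, and it is the atom that receives the acyl group. By the computed charges, the largest shift toward negative charge among the labelled atoms on the way to the transition state is C2's: 0.10 e. Reactant end of the path, transition state, product end: in that order, the sum of the Wiberg orders of the changing bonds that end at one atom: C2 (C2-C1 and C2-C7): 1.92, 1.61, 1.91, the transition state's the lowest of the three.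

For the migration of the acyl carbon C1 across the allyl unit, through a ring of four reacting atoms, the calculation gives a 51.7 kcal/mol barrier in electronic energy above the minimum at the reactant end of the path at ωB97M-V/def2-TZVP//B3LYP-D3(BJ)/def2-SVP in the gas phase.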